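In `CO[C@@:3]12[CH:10]=[CH:2][C@@H:4]([O:8][C:5]1=O)[C:9](SC)=[CH:7]2>>CO[c:3]1[cH:10][cH:2][cH:4][c:9](SC)[cH:7]1.O=[C:5]=[O:8]`, the bridgehead carbon C3 carries a methoxy group and the bridgehead carbon C4 carries one hydrogen, while C9, right beside C4, carries a methylthio group. The step drawn here, read from left to right, is a retro-Diels-Alder loss of carbon dioxide from the bicyclic adduct of a 2-pyrone and an alkyne. The reactant `CO[C@@:3]12[CH:10]=[CH:2][C@@H:4]([O:8][C:5]1=O)[C:9](SC)=[CH:7]2` has three two-atom bridges joining C3 and C4: the alkene carbons C10 and C2, the alkene carbons C7 and C9, and the lactone unit of C5 and O8. In that lactone unit, C5 is the carbonyl carbon bound to C3, and O8 is the ring oxygen bound to C4. Any two of the bridges make a six-membered ring with the bridgeheads. Two bonds break in this step: C3-C5 and C4-O8. The lactone bridge leaves as carbon dioxide, `O=[C:5]=[O:8]`, and O8-C5 rises to a double bond. What is new in `CO[c:3]1[cH:10][cH:2][cH:4][c:9](SC)[cH:7]1` is a benzene ring made of C3, C10, C2, C4, C9 and C7, with C3 bearing the methoxy group and C4 its hydrogen; C7 stands between the methoxy and methylthio carbons. The geometries come from B3LYP-D3(BJ)/def2-SVP; the barriers, electronic energies in the gas phase, count from the reactant at its lowest located minimum. -1.1 kcal/mol: by so much this step's barrier moves from B3LYP-D3(BJ)/def2-SVP, 14.6 kcal/mol, to B3LYP-D3(BJ)/def2-TZVP, 13.5 kcal/mol. The class's own record, 357 steps computed alike: a median move of -1.6 kcal/mol, eight of ten from -2.0 kcal/mol to -1.3 kcal/mol: this step lies over the upper end of that span. Take the barrier at B3LYP-D3(BJ)/def2-SVP of a next step computed alike and add the median of its class; the barrier at B3LYP-D3(BJ)/def2-TZVP should lie within 0.4 kcal/mol of that: it held in eight of ten or more of these steps. With nothing added this step's barriers at B3LYP-D3(BJ)/def2-SVP and at B3LYP-D3(BJ)/def2-TZVP lie 1.1 kcal/mol apart; once the median is added the distance is 0.5 kcal/mol (the sum: 13.0 kcal/mol): outside the allowance. The 357 steps counted include this step.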